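How far is the barrier of this step corrected, and what margin do I keep for a further step of the same sort?

Start with what sits around the reacting atoms in `C/[N:8]=[N:7]\[CH:6](C)C>>C/[N:8]=[NH+:7]\[C-:6](C)C`: C6 carries two methyl groups and H6, while its neighbour N7 is bonded only to C6 and, by a double bond, to N8, which carries the third methyl group. The bonds that change in this step: a hydrogen-nitrogen bond forms and a carbon-hydrogen bond breaks; the members of its class, steps that start from one molecule, drawn from two public data sets and recomputed here, share this pattern. Of a structure only the changing bonds, and which of them have an atom in common, decide on membership; 9 non-hydrogen atoms is the largest member's size.

The reactant is a diazene, one neutral molecule, and the isopropyl group on N7 has C6 as its central carbon. As drawn, that isopropyl group and the methyl group on N8 stand on the same side of the double bond between N7 and N8. The step takes H6 from C6 to N7, two atoms that are bonded to each other: the C6-H6 bond breaks and the N7-H6 bond forms. At the saddle point C6, N7 and H6 form a three-membered ring, and N8 lies outside it. The product bears the former H6 on N7, with a formal positive charge there and a formal negative charge on C6, right next to it.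

The two barriers told here count from the minimum at the reactant end of the path; in this class one molecule passes through the saddle point; all at B3LYP-D3(BJ)/def2-SVP in the gas phase, the geometries and harmonic frequencies too. The energy that vibrations keep at absolute zero, the zero-point energy, differs between starting point and saddle point: that difference is added to the electronic barrier. This step's barrier: 59.3 kcal/mol in electronic energy, 56.1 kcal/mol with zero-point energy; the correction is -3.2 kcal/mol. Among 197 steps of this class the correction runs from -4.3 kcal/mol to -3.2 kcal/mol in four cases of five, with -3.7 kcal/mol as its median; the step told here lies at the upper end of that range. With 3.7 kcal/mol taken off, the electronic barrier met the barrier with zero-point energy within 0.6 kcal/mol in at least four of five counted steps; the same serves for a further step of the class. Here: 59.3 kcal/mol less 3.7 kcal/mol leaves 55.6 kcal/mol, against 56.1 kcal/mol computed: 0.5 kcal/mol apart, inside the margin.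

How often such an estimate holds was counted on some computed cases of the class; for further cases it may hold less often.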